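We begin at the reactant end of the path, with the two molecules on the board as drawn: `COCN=[N+]=[N-]` and `CC#CC(F)F`. Let us put the labels on and write the step out in full: `COC[N:2]=[N+:7]=[N-:8].C[C:1]#[C:3]C(F)F>>COC[n:2]1[n:7][n:8][c:3](C(F)F)[c:1]1C`. The step drawn here, read from left to right, is a 1,3-dipolar cycloaddition of an azide to an alkyne.

Take the left-hand molecule atom by atom. N2 carries the methoxymethyl group through its methylene carbon, and from N2 the chain runs through N7 to N8, which ends it. N7 bears the formal positive charge and N8 the formal negative one. In the other molecule, C1 and C3 are joined by a triple bond; C1 carries a methyl group and C3 carries the difluoromethyl group. Neither carbon has a hydrogen on it.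

On the right of the arrow we find a ring of five atoms, and all five of them come from the atoms we have just named. Going round it, we meet N2, N7, N8, C3 and C1, and C1 closes back onto N2. The methyl group stays on C1, next to N2, and the difluoromethyl group stays on C3, next to N8. Two bonds form, N2-C1 and N8-C3. C1-C3 stays in place between the same two carbons, now as a ring bond, and N2-N7 and N7-N8 stay as ring bonds too.

Now for the path itself. What follows is electronic energy at B3LYP-D3(BJ)/def2-SVP in the gas phase wherever nothing else is named, with each barrier counted from the complex of the two partners. By bond order is meant the Wiberg bond order in the IAO basis.

Where does the transition state lie? The transition state lies at 30% of the stretch of the path in which the bonds change. We keep our eyes on N2 and C1, and on N8 and C3. At 30% of the stretch of the path in which the bonds change the electronic energy at B3LYP-D3(BJ)/def2-SVP in the gas phase is 20.0 kcal/mol above the complex of the two partners, with N2-C1 at 2.22 Å (bond order 0.26), N8-C3 at 2.16 Å (0.29).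

How high is the barrier? The climb comes out as a barrier in electronic energy above the complex of the two partners at B3LYP-D3(BJ)/def2-SVP in the gas phase that comes to 20.0 kcal/mol. The calculation sets beside it a barrier in electronic energy above the complex of the two partners at ωB97M-V/def2-TZVP//B3LYP-D3(BJ)/def2-SVP in the gas phase that comes to 23.2 kcal/mol.

How far have the two forming bonds come at the transition state? The two forming bonds have made 22% of their change in bond order at the transition state, on average: by that measure (under 40% early, over 60% late) it is early; where it lies on the way, in per cent of the stretch, is another measure. The path runs in one stage.

We then return to the atoms N2, C1, N8 and C3. At 76% of the stretch of the path in which the bonds change the electronic energy at B3LYP-D3(BJ)/def2-SVP in the gas phase is 18.0 kcal/mol below the complex of the two partners, with N2-C1 at 1.72 Å (bond order 0.89), N8-C3 at 1.59 Å (1.00).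

The point at 76% of that stretch is not the path's end: its energy stands 50.0 kcal/mol above the minimum at the product end of the path. The calculation finds a -68.0 kcal/mol reaction energy in electronic energy between the minima at the two ends of the path at B3LYP-D3(BJ)/def2-SVP in the gas phase.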